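The bonds to be made in `c1ccc([N-:1][N+:7]#[CH:2])cc1.[CH2:9]=[O:4]>>c1ccc([N:1]2[N:7]=[CH:2][O:4][CH2:9]2)cc1` are C2-O4 and N1-C9, and the drawing marks none as broken.

As drawn, from left to right, this step is a 1,3-dipolar cycloaddition of a nitrile imine to a carbonyl group.

The left side holds two molecules. One is an open chain of three atoms, N1, N7 and C2: N1 is bonded to a phenyl group and to N7 and carries a negative formal charge, N7 carries a positive formal charge, and C2 bears one hydrogen and is joined to N7 by a triple bond. The other is formaldehyde, in which C9 bears two hydrogens and is joined to O4 by a double bond. The right side holds one neutral molecule with a five-membered ring, whose atoms run N1, N7, C2, O4, C9. The new bond C2-O4 joins the carbon end of the chain to the oxygen of formaldehyde, and the new bond N1-C9 joins the nitrogen that bears the phenyl group to the carbon of formaldehyde. C2-N7 is a triple bond on the left and a double bond on the right. O4-C9 drops to a single bond. Neither formal charge of the left side appears on the right.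

One set of geometries, optimised at B3LYP-D3(BJ)/def2-SVP, serves both levels; the energies are electronic, in the gas phase; each reaction energy is taken between the separate, relaxed molecules of the two sides. This step's reaction energy reads -51.2 kcal/mol at B3LYP/def2-SVP and -55.3 kcal/mol at B3LYP-D3(BJ)/def2-SVP; that is a shift of -4.1 kcal/mol. Over 67 counted steps of this class, the same change of level shifts the reaction energy by -6.0 kcal/mol in the median, by -8.0 kcal/mol to -4.3 kcal/mol in eight of ten; this step is among those counted and lies over that span. On a further step of the class, its reaction energy at B3LYP/def2-SVP less 6.0 kcal/mol stands for the one at B3LYP-D3(BJ)/def2-SVP, with a margin of 2.0 kcal/mol, that span's farthest reach from its median; the margin is on the shift between the two levels alone, not on how accurate either level is. Worked on this step, -51.2 kcal/mol less 6.0 kcal/mol makes -57.2 kcal/mol, where B3LYP-D3(BJ)/def2-SVP gives -55.3 kcal/mol, a gap of 1.9 kcal/mol, inside the margin; since the margin is the span's longer side, a step beyond the end nearer the median can still lie inside it.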